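`C[C:7](=[CH2:3])[O:5][CH2:2]/[CH:8]=[CH:1]/Br`

Bromine sits on C1, which also carries one hydrogen and a double bond to C8. C8 has one hydrogen and is joined to C2, a methylene that carries O5. On the other side of O5 stands C7, bearing a methyl group and a double bond to C3, a methylene end. The step as drawn: `C[C:7](=[CH2:3])[O:5][CH2:2]/[CH:8]=[CH:1]/Br>>C[C:7]([CH2:3][C@@H:1](Br)[CH:8]=[CH2:2])=[O:5]`. As drawn, from left to right, this step is a Claisen-type [3,3]-sigmatropic rearrangement of an allyl vinyl or allyl aryl ether, sulfide or amine.

Going through the reactant for my own notes: it is an open-chain ether, and O5 links two arms. One arm is the alkene C3-C7, with the methyl group on C7. The other is the three-carbon chain C2, C8, C1, with its alkene C8-C1 drawn trans: the bromine on C1 and C2 on C8 stand on opposite sides of that double bond. The two atoms to watch are C3 and C1, the outer ends of the arms, neither of them bonded to O5. One bond forms and one breaks. C3-C1 forms, the new carbon-carbon bond, and O5-C2 breaks. C7-O5 rises to a double bond, and C2-C8 rises to a double bond. C3-C7 drops to a single bond, and C8-C1 drops to a single bond. At the saddle point the six reacting atoms C3, C7, O5, C2, C8 and C1 form a ring, a chair.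

New in the product: a ketone at C7 with O5 as its carbonyl oxygen, C3 as a methylene linking C7 to C1, and C1 as a stereocentre bearing bromine, one hydrogen and a vinyl group made of C8 and C2. One configuration is drawn at C1.

Barriers from the reactant at its lowest located minimum, in electronic energy, in the gas phase, on geometries optimised at B3LYP-D3(BJ)/def2-SVP. At B3LYP/def2-SVP this step's barrier is 32.9 kcal/mol, at B3LYP-D3(BJ)/def2-SVP 28.7 kcal/mol: a move by -4.2 kcal/mol. Eight of ten of the 2,091 steps of its class computed alike show a move between -5.2 kcal/mol and -1.6 kcal/mol, with a median of -3.3 kcal/mol: this step lies inside that span. In eight of ten or more of these steps the class's median, added to the barrier at B3LYP/def2-SVP, gave the barrier at B3LYP-D3(BJ)/def2-SVP to within 1.9 kcal/mol: on a next step of the class computed alike allow for that much. For this step too the sum came within the allowance: 29.6 kcal/mol, 0.9 kcal/mol from its barrier at B3LYP-D3(BJ)/def2-SVP.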